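Notes to self, sulfine step. The forecaster saw the structures, the bonds that change, the level and the medium. Every number of the calculation stayed hidden from it. The step as drawn: `CC(C)/[CH:9]=[S+:6]/[O-:4].c1coc([C:7]#[CH:3])c1>>CC(C)[C@H:9]1[S:6][O:4][C:7](c2ccco2)=[CH:3]1`. As drawn, from left to right, this step is a 1,3-dipolar cycloaddition of a sulfine (a thiocarbonyl oxide) to an alkyne. Partner A is `CC(C)/[CH:9]=[S+:6]/[O-:4]`, which bears O4, S6 and C9, and partner B is `[CH:3]#[C:7]c1ccco1`, which bears C3 and C7.

Reading the drawing atom by atom: C9 carries the isopropyl group and a double bond to S6, and S6 carries O4. C7 carries the furyl ring, and C3 is the terminal alkyne carbon with its hydrogen. The product ring has five members and runs C9, S6, O4, C7, C3. Two bonds form, C9-C3 and O4-C7. C9-S6 drops to a single bond, and C3-C7 drops to a double bond.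

Now the forecaster's line of thought. The forecaster reasoned that C9 would be the electrophilic end of the dipole and O4 the nucleophilic end. Terminal C3 should be the better nucleophile on the alkyne. Positive character developing at C7 should be stabilised by the furyl ring. The forecaster concluded that C3 attacking C9 would be the main interaction, with the closure of O4-C7 lagging. The forecaster expected C9-C3 to be the shorter of the two forming bonds at the transition state. The transition state should stand in the central region of the path. The forecaster thought that an alkyne would be a poor dipolarophile and that this alkyl sulfine would lack strong activation. The forecaster guessed one figure for the barrier from that reasoning.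

Geometry comes next, before any energy. The saddle point carries a single imaginary frequency of 392i cm-1. The optimised structure has C9-C3 at 2.05 Å at the transition state. The forecast of 2.15 Å for C9-C3 came out 0.10 Å too long, which counts as a hit. The other new contact stands with O4-C7 at 2.72 Å. The forecast of 2.45 Å for O4-C7 came out 0.27 Å too short. For reference, the finished ring has C9-C3 at 1.51 Å at the product end of the path and O4-C7 at 1.36 Å. In the motion across the saddle, of the stretching of the two forming bonds in the imaginary mode, C9-C3 makes up 92%.

Now to how far the bonds have come: the charges are IAO charges and the bond orders are of Wiberg's kind, in the IAO basis, at B3LYP-D3(BJ)/def2-SVP. The two new bonds stand at a bond order of 0.42 for C9-C3 at the transition state and a bond order of 0.14 for O4-C7. Inside the partners the computed values are a bond order of 1.28 for C9-S6, a bond order of 2.42 for C3-C7 and a bond order of 1.20 for S6-O4. C9-C3 has covered 42% of the way to its product bond order, and O4-C7 has covered 13% of the way to its product bond order. The two forming bonds have made 27% of their change in bond order on average. The blind forecast that the transition state would be central does not hold: the transition state is early.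

On to the energetics. Barriers are counted from the complex of the two partners; unless something else is named they are given in electronic energy, in the gas phase, at ωB97M-V/def2-TZVP//B3LYP-D3(BJ)/def2-SVP. Which orbital pair stands closest across the two partners? The gap from the HOMO of partner B to the LUMO of partner A at B3LYP-D3(BJ)/def2-SVP, 4.3 eV, is smaller than the gap from the HOMO of partner A to the LUMO of partner B at B3LYP-D3(BJ)/def2-SVP, 5.8 eV. For the step from end to end, the path has a reaction energy in electronic energy between the minima at the two ends of the path at ωB97M-V/def2-TZVP//B3LYP-D3(BJ)/def2-SVP in the gas phase that comes to -47.6 kcal/mol. Splitting the saddle point into its parts, the 11.0 kcal/mol of electronic energy to distort partner A, the 7.1 kcal/mol of electronic energy to distort partner B and the electronic interaction energy of -8.7 kcal/mol between them add up to the barrier of 9.4 kcal/mol in electronic energy above the separated molecules at B3LYP-D3(BJ)/def2-SVP in the gas phase. The calculation gives a barrier in electronic energy above the complex of the two partners at ωB97M-V/def2-TZVP//B3LYP-D3(BJ)/def2-SVP in the gas phase that comes to 26.6 kcal/mol. The blind forecast of 20.0 kcal/mol for the barrier in electronic energy above the complex of the two partners at ωB97M-V/def2-TZVP//B3LYP-D3(BJ)/def2-SVP in the gas phase came out 6.6 kcal/mol too low.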